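`CO[CH:6]=[C:9]=O.C1[CH:7]=[CH:5]1`

Bonds C6-C5 and C9-C7 have to be made, and none has to be broken, in `CO[CH:6]=[C:9]=O.C1[CH:7]=[CH:5]1>>CO[C@H:6]1[C:9](=O)[C@@H:7]2C[C@H:5]12`. As drawn, from left to right, this step is a [2+2] cycloaddition of a ketene with an alkene to a cyclobutanone. One partner is methoxyketene, `CO[CH:6]=[C:9]=O`: C6 carries the methoxy group and one hydrogen and is double-bonded to C9, which carries the ketene oxygen. The other is cyclopropene, `C1[CH:7]=[CH:5]1`: C7 and C5 each carry one hydrogen, share the double bond and are both joined to the ring's methylene carbon. C6-C9 drops to a single bond, and C7-C5 drops to a single bond. The product, `CO[C@H:6]1[C:9](=O)[C@@H:7]2C[C@H:5]12`, has a four-membered ring of C6, C9, C7 and C5, with the ketone oxygen on C9, and this ring shares C7-C5 with a three-membered ring. C6, C7 and C5 are drawn as stereocentres. Each barrier stands above the separated molecules; the level is B3LYP-D3(BJ)/def2-SVP throughout, and the kind of energy is electronic; every structure stays as optimised in the gas phase; a solvent model changes the energy alone. This step has a barrier of 4.4 kcal/mol in the gas phase and one of 4.0 kcal/mol in a conductor-like polarizable continuum model of toluene, a shift of -0.4 kcal/mol with the change of medium. In the class as counted, 79 steps, this change of medium moves the barrier by -1.7 kcal/mol in the median; -3.1 kcal/mol to -0.9 kcal/mol covers eight of ten steps; this step, itself counted, lies above that span. If a further step of this class is in question, its barrier in the gas phase less 1.7 kcal/mol stands for the one in the conductor-like model of toluene, the margin being 1.4 kcal/mol, the farthest that the span runs from its median; such a margin leaves the continuum model's own error aside; with 1.4 kcal/mol of margin on 1.7 kcal/mol, eight cases of ten share the sign of the shift, while its size runs from -3.1 kcal/mol to -0.9 kcal/mol. With this step's own numbers the rule reads 4.4 kcal/mol less 1.7 kcal/mol, or 2.7 kcal/mol, and the calculation in the conductor-like model of toluene has 4.0 kcal/mol; the two lie 1.3 kcal/mol apart, inside the margin; without the 1.7 kcal/mol of the rule the gap is 0.4 kcal/mol, the smaller of the two: here the 1.7 kcal/mol takes the estimate further off; the margin goes by the span's longer side, so a step past the end that lies nearer the median may still be inside it.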